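Two molecules meet here. The one is `[CH2:3]=[CH2:8]`, whose carbons C3 and C8 carry only hydrogens. The other is `C=N[C:7](=[CH2:6])[O:2]C`: its carbon C7 bears the methoxy oxygen O2 and the imine nitrogen, and it is doubly bonded to the terminal carbon C6, which carries H6. The whole change is `[CH2:3]=[CH2:8].C=N[C:7]([O:2]C)=[CH2:6]>>C=N[C:7]#[CH:6].C[O:2][CH2:8][CH3:3]`.

Which bonds must change? C3-H6 forms and C8-O2 forms, while H6-C6 breaks and O2-C7 breaks. C7-C6 is drawn double on the left and triple on the right, and C8-C3 drops to a single bond. The products are `[CH:6]#[C:7]N=C` and `[CH3:3][CH2:8][O:2]C`. The reacting atoms H6, C3, C8, O2, C7 and C6 make up a ring of six atoms at the transition state.

What would one expect from the structures alone? The forecaster pictured a cyclic transfer of two groups through one saddle point, and it reasoned that no intermediate would interrupt the path. The forecaster thought the step would cost energy, since a triple bond would be bought at the price of a stabilised enol ether. On those grounds the transition state was expected to be late. The forecaster argued that the barrier should be very high, because the carbon-oxygen bond would be strong and nothing on the two-carbon partner would help. The forecaster reasoned that the light hydrogen should be handed over while the oxygen would still cling to C7.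

Some conventions come next. For the energies, unless something else is named, an energy here is an electronic energy at B3LYP-D3(BJ)/def2-SVP in the gas phase, and a barrier is counted from the complex of the two partners. For the bonds, by bond order is meant the Wiberg bond order in the IAO basis, by charge the IAO charge.

Where do the four atom pairs stand at the start of the stretch? The oxygen and the hydrogen each have an old partner and a new one to look at: 1% into the stretch of the path in which the bonds change, the electronic energy at B3LYP-D3(BJ)/def2-SVP in the gas phase stands at 28.6 kcal/mol above the complex of the two partners; C3-H6 is 2.24 Å long (bond order 0.01), C8-O2 is 2.06 Å long (0.10), H6-C6 is 1.08 Å long (0.94), O2-C7 is 1.37 Å long (0.98).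

How high is the top of the path? The calculation finds a barrier of 82.1 kcal/mol in electronic energy above the complex of the two partners at B3LYP-D3(BJ)/def2-SVP in the gas phase. On the same geometry there is also a barrier of 87.0 kcal/mol in electronic energy above the complex of the two partners at ωB97M-V/def2-TZVP//B3LYP-D3(BJ)/def2-SVP in the gas phase. On the height, the blind forecast of 55.0 kcal/mol for the barrier in electronic energy above the complex of the two partners at B3LYP-D3(BJ)/def2-SVP in the gas phase was 27.1 kcal/mol too low.

Where on the path does that top lie? In the computed path the transition state comes at 38% of the stretch of the path in which the bonds change. The blind forecast that the transition state would be late does not hold: judged by how far the bond changes have come, the transition state is central.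

What does the ring look like just beyond the top? The thing to look at is the oxygen, between C8 and C7, beside the hydrogen, between C3 and C6: 49% into the stretch of the path in which the bonds change, the electronic energy at B3LYP-D3(BJ)/def2-SVP in the gas phase stands at 78.2 kcal/mol above the complex of the two partners; C3-H6 is 1.13 Å long (bond order 0.77), C8-O2 is 1.63 Å long (0.75), H6-C6 is 1.80 Å long (0.15), O2-C7 is 1.57 Å long (0.64).

Do the bonds change as one set or in sequence? On the side of the two-carbon partner, along the path C8-O2 and C3-H6 change together. For the hydrogen itself, along the path H6-C6 and C3-H6 change together. The bond of the oxygen to C7 is a different matter: O2-C7 is half changed at 60% of the stretch of the path in which the bonds change. As to the sequence, the blind forecast that C3-H6 would change before O2-C7 along the path holds: along the path C3-H6 changes before O2-C7.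

Does this spread split the path into parts? Concerning its shape, the forecast that the path would run in one stage holds: the path has a single stage.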